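Which bonds have to be made and broken in `O=[C:9]1[O:7][CH2:5][C@@H:2]1c1ncco1>>O=[C:9]=[O:7].c1coc([CH:2]=[CH2:5])n1`?

C2-C9 and C5-O7 are the two bonds that break, and both lie in the ring of the reactant.

As drawn, from left to right, this step is a loss of carbon dioxide from a beta-lactone ([2+2] cycloreversion to an alkene).

The reactant, `O=[C:9]1[O:7][CH2:5][C@@H:2]1c1ncco1`, is a beta-lactone whose four-membered ring runs from C2 to C5 to O7 to C9 and back to C2. C9 is the carbonyl carbon: it carries a doubly bonded oxygen outside the ring and a single bond to the ring oxygen O7. C5 is a methylene carbon joined to O7 and C2. C2 is a stereocentre; it carries one hydrogen and an oxazole ring, attached through the oxazole carbon that stands between that ring's nitrogen and oxygen.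

The product side has two separate molecules. One is carbon dioxide, `O=[C:9]=[O:7]`, built from C9, O7 and the carbonyl oxygen; here O7-C9 rises to a double bond. The other is the alkene `[CH2:5]=[CH:2]c1ncco1`, where C2-C5 rises to a double bond and C5 becomes a methylene end. C2 is no stereocentre in this molecule. No bond appears between two atoms that were unbonded in the reactant.

The geometries come from B3LYP-D3(BJ)/def2-SVP and stay the same at both levels; by reaction energy is meant the difference between the separate, relaxed molecules of the two sides; the energies are electronic, in the gas phase.

This step's reaction energy reads -18.8 kcal/mol at B3LYP/def2-SVP and -15.5 kcal/mol at B3LYP-D3(BJ)/def2-SVP: the reaction energy shifts by +3.3 kcal/mol.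

Among the 172 steps counted for this class, the median shift is +4.2 kcal/mol, with eight of ten between +3.4 kcal/mol and +4.8 kcal/mol; among those counted, this step lies under that span.

Given a further step of the class, add 4.2 kcal/mol to the value at B3LYP/def2-SVP, and the result estimates its reaction energy at B3LYP-D3(BJ)/def2-SVP, usually to within 0.8 kcal/mol, as far as that span reaches from the median; the margin tells how well the one level can stand in for the other in this class, not how accurate either is.

This step by the rule: -18.8 kcal/mol plus 4.2 kcal/mol comes to -14.6 kcal/mol, where B3LYP-D3(BJ)/def2-SVP gives -15.5 kcal/mol; the difference, 0.9 kcal/mol, is outside the margin.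

How often such an estimate holds was counted on some computed cases of the class; for further cases it may hold less often.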